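The forecaster thought first of an ene-type step in which a ring bond of the cyclopropane would do the work that a double bond usually does. It reasoned that the six reacting atoms would form one cyclic array at the transition state.

What do the drawn structures show? The reactants are `C[CH:5]=[CH2:9]` and `ON[C:6]1([NH2:8])C[CH2:1]1`, and the one product is `[H]/[N:8]=[C:6](\C[CH2:1][CH:5](C)[CH3:9])NO`. C6 is a member of the three-membered ring and bears both the amino nitrogen N8 and the hydroxyamino group. C1 is a methylene carbon of the same ring. In propene, C5 bears the methyl group and C9 is the terminal carbon. Between reactants and product, C9-H8 forms and C5-C1 forms. N8-H8 breaks and C1-C6 breaks, which opens the ring. C6-N8 rises to a double bond, and C5-C9 drops to a single bond. The reacting atoms H8, N8, C6, C1, C5 and C9 make up a ring of six.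

How high did the forecaster expect the barrier to be? The forecaster argued that the hydroxyamino group and the lone pair on N8 would stabilise the developing carbon-nitrogen double bond. It reasoned that opening the small ring would put the product well below the reactants. Against this, the forecaster judged that a carbon-carbon single bond would be harder to engage than a double bond, and that the nitrogen-hydrogen bond to be broken would be a strong one. The barrier was therefore expected to stand above that of an ordinary ene reaction between alkenes.

What look did it expect for the transition state? The forecaster reasoned that a cyclic and synchronous array in a step that releases energy would be neither reactant-like nor product-like. The new carbon-carbon bond was expected to be long still, and the hydrogen was expected to sit roughly in the middle of its transfer from nitrogen to carbon.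

What does the geometry of the saddle point look like? The calculation gives lengths of 1.56 Å for C9-H8 and 2.35 Å for C5-C1 and 1.16 Å for N8-H8 and 2.17 Å for C1-C6 at the transition state.

How far has each bond changed there? For what comes next, bond orders are Wiberg bond orders in the IAO basis and charges are IAO charges, at B3LYP-D3(BJ)/def2-SVP on the data set's geometries. On the two breaking bonds: C1-C6 has made 68% of its change in bond order at the transition state, and N8-H8 has made 35% of its change in bond order. On the two forming bonds: C5-C1 has made 42% of its change in bond order, and C9-H8 has made 30% of its change in bond order. On the hydrogen's two bonds: N8-H8 and C9-H8 are about equally far along at the transition state. By both lengths and bond orders, the hydrogen lies on the nitrogen side of the roughly midway position that the forecaster expected. On the ring bond and its new counterpart: at the transition state, C1-C6 is further along than C5-C1. By these bond orders, the array is less synchronous than the forecaster expected. Over the whole set, the four forming and breaking bonds have made 44% of their change in bond order on average at the transition state. The two bonds that change only in order show a C6-N8 bond order of 1.37 and a C5-C9 bond order of 1.46.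

How is the charge spread over the ring bond that opens? The calculation puts -0.40 e on C1 and 0.27 e on C6.

What about the energies? In this text energies are given in electronic energy at B3LYP-D3/TZVP in the gas phase, unless something else is named, and a barrier is counted from the separate reactants, each as the data set optimised it on its own. The saddle point and the energies, at B3LYP-D3/TZVP, come from the RGD1 data set, which assigned the saddle point to this reaction with a trained classifier and reports no path followed from it at a DFT level; ours, on the data set's geometries, are the bond orders and charges, at B3LYP-D3(BJ)/def2-SVP. The calculation gives a barrier of 49.3 kcal/mol in electronic energy at B3LYP-D3/TZVP in the gas phase (above the separate reactants, each as the data set optimised it on its own). For the balance of the two sides it gives a reaction energy in electronic energy at B3LYP-D3/TZVP in the gas phase (between the molecules of the two sides, each as the data set optimised it on its own) that comes to -41.7 kcal/mol. For the back reaction it gives a reverse barrier in electronic energy at B3LYP-D3/TZVP in the gas phase (above the product as the data set optimised it on its own) that comes to 91.0 kcal/mol.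

Now the verdicts, item by item. On the barrier: the blind forecast of 40.0 kcal/mol for the barrier in electronic energy at B3LYP-D3/TZVP in the gas phase (above the separate reactants, each as the data set optimised it on its own) lies 9.3 kcal/mol under the calculated value. On the new carbon-carbon bond: the blind forecast of 2.25 Å for C5-C1 at the transition state is 0.10 Å shorter than the calculated value and counts as a hit. On the nitrogen-hydrogen bond: the forecast of 1.30 Å for N8-H8 is 0.14 Å longer than the calculated value and counts as a hit. On the character of the transition state: the blind forecast that the transition state would be central holds: this is a central transition state.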